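Notes to self on a carbon shift from nitrogen to the neighbouring carbon. What the forecaster could see: the two drawn structures, the list of bonds that change, and the method and medium it was asked about. What it could not see: any energy, any length, any bond order of the calculation.

The reactant is `[H]/[O+]=[C-:9]/[N:6](N)[C:8](=C)O` and the product is `C=[C:8](O)/[C:9](O)=[N:6]/N`. In the reactant C9 is drawn with a negative formal charge, next to an oxygen that carries the positive one and a hydrogen. C9 is bonded to N6. N6 bears an amino group and C8. C8 is the carbon of an enol unit: it has a hydroxyl group and a double bond to a terminal methylene. Two bonds change. C9-C8 forms. C8-N6 breaks. C9 and N6 stay joined throughout, and the product draws them with a double bond, while the double bond drawn from C9 to its oxygen drops to a single bond. The reacting atoms C8, C9 and N6 make a ring of three atoms at the transition state.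

Now the forecast. The forecaster pictured the reactant as a carbene at C9 with a hydroxyl group and N6 as its two neighbours. It reasoned that both heteroatoms would feed lone-pair density into the empty orbital at C9, and it thought that this should make the shift more costly than in a simple alkyl carbene. Against that, the forecaster argued that the migrating vinyl-type carbon could bridge N6 and C9 through its pi system, which it expected to make the move cheaper than for an alkyl group. The forecaster thought that lone-pair repulsion from the amino group on N6 would weaken the bond from C8 to N6 somewhat. Weighing these effects, it expected a middling barrier. For the geometry the forecaster pictured a bridge with C8 about equally distant from N6 and C9. It expected the breaking bond to be stretched beyond a normal single bond and the forming bond to be still long. On position along the path, its guess was a central transition state.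

Then the calculation, geometry before energy. As reference points, the optimised end structures have a C8-N6 distance of 1.44 Å at the reactant end of the path and a C9-C8 distance of 1.48 Å at the product end of the path. For the bond being made, the saddle point shows a C9-C8 distance of 1.73 Å at the transition state. On that length: the forecast of 1.95 Å for C9-C8 was 0.22 Å too long. The bond being given up comes out with a C8-N6 distance of 1.64 Å. The forecast of 1.85 Å for C8-N6 was 0.21 Å too long.

How far have the two bonds come at that point? A convention to keep in mind: the bond orders are of Wiberg's kind, in the IAO basis and the charges are IAO charges, at B3LYP-D3(BJ)/def2-SVP. The computed values are a bond order of 0.54 for C9-C8 at the transition state and a bond order of 0.62 for C8-N6. Expressed as progress, C9-C8 has made 52% of its change in bond order, and C8-N6 has made 38% of its change in bond order. On average the two forming and breaking bonds stand at 45% of their change in bond order. As for where the saddle point sits, the blind forecast that the transition state would be central holds: the saddle point is central. Also worth noting for the profile: the path runs in one stage.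

A quick look at the charges of the three ring atoms, reactant beside saddle point. C9 carries -0.07 e on C9 at the reactant end of the path and 0.01 e on C9 at the transition state. C8 has 0.31 e on C8 at the reactant end of the path and 0.30 e on C8 at the transition state. N6 goes with -0.01 e on N6 at the reactant end of the path and -0.11 e on N6 at the transition state.

Energies come at the end. Convention for all of them: the level is ωB97M-V/def2-TZVP//B3LYP-D3(BJ)/def2-SVP in the gas phase and the energies are given in electronic energy, unless something else is named; a barrier is counted from the minimum at the reactant end of the path. Across the whole step the calculation gives a reaction energy of -29.2 kcal/mol in electronic energy between the minima at the two ends of the path at ωB97M-V/def2-TZVP//B3LYP-D3(BJ)/def2-SVP in the gas phase. A check on the method dependence of the climb: the other two functionals yield a 41.2 kcal/mol barrier in electronic energy above the minimum at the reactant end of the path at B3LYP-D3(BJ)/def2-SVP in the gas phase and a 39.7 kcal/mol barrier in electronic energy above the minimum at the reactant end of the path at M06-2X/def2-TZVP//B3LYP-D3(BJ)/def2-SVP in the gas phase. The value to remember is a 40.9 kcal/mol barrier in electronic energy above the minimum at the reactant end of the path at ωB97M-V/def2-TZVP//B3LYP-D3(BJ)/def2-SVP in the gas phase. Regarding the height of the climb, the blind forecast of 26.0 kcal/mol for the barrier in electronic energy above the minimum at the reactant end of the path at ωB97M-V/def2-TZVP//B3LYP-D3(BJ)/def2-SVP in the gas phase was 14.9 kcal/mol too low.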